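`CC(C)[CH:1](C(C)C)[S:6][S@:3](C)=[O:5]`

Study notes, straight from the drawing. Two isopropyl groups sit on C1, which also carries the hydrogen H1, and a methyl group sits on S3, which is drawn as a stereocentre with O5 double-bonded to it. The step as drawn: `CC(C)[CH:1](C(C)C)[S:6][S@:3](C)=[O:5]>>CC(C)[C:1](C(C)C)=[S:6].C[S:3][OH:5]`. The step drawn here, read from left to right, is a syn elimination of a thiosulfinate over five centres, giving a thiocarbonyl compound and a sulfenic acid. On the left stands one molecule, `CC(C)[CH:1]([S:6][S@:3](C)=[O:5])C(C)C`, in which S6 bridges C1 and S3. On the right stand two molecules: the thiocarbonyl compound `CC(C)[C:1](=[S:6])C(C)C`, which holds C1 and S6, and the sulfenic acid `C[S:3][OH:5]`, which holds S3, O5 and H1. The one new bond on the product side is H1-O5, joining the hydrogen to an oxygen it has no bond to on the left. Two bonds are gone: H1-C1, the link between that hydrogen and carbon, and S6-S3, the link between the atoms that end up in separate product molecules. C1-S6 rises to a double bond. S3-O5 drops to a single bond, and O5 ends as the oxygen that carries the former H1 in the sulfenic acid. At the transition state the reacting atoms C1, S6, S3, O5 and H1 form a ring of five atoms. Neither product carries a stereocentre as drawn. The class is one in which one molecule becomes two; the geometries, the harmonic frequencies and the energies all come from one level, B3LYP-D3(BJ)/def2-SVP in the gas phase; for both reaction energies the reactant side's energy is taken off the product side's: a difference between the separate, relaxed molecules of the two sides. This step's reaction energy is 12.2 kcal/mol in electronic energy and 9.9 kcal/mol with zero-point energy: a correction of -2.3 kcal/mol. The correction is a change in zero-point energy, the energy that every vibration keeps even at absolute zero: one molecule ends as two, so some vibrations have turned into free motion, and the product side holds less zero-point energy. Over all 8,144 computed steps in which one molecule becomes two, whatever their class, none larger than 24 non-hydrogen atoms, the correction has a median of -3.8 kcal/mol, and four in five lie between -5.0 kcal/mol and -2.4 kcal/mol; so a step of no known class is estimated by its electronic reaction energy less 3.8 kcal/mol, with 1.4 kcal/mol as the margin. Narrowed to this class (83 counted steps) the median correction is -2.5 kcal/mol and four in five fall between -2.8 kcal/mol and -2.0 kcal/mol; the step told here stands inside that range. The class's rule gives a further step's reaction energy with zero-point energy as its electronic reaction energy less 2.5 kcal/mol, give or take 0.5 kcal/mol (how far that range reaches from its median); it is the correction's spread that the margin measures: how accurate the reaction energy is at this level is another matter. This step by the coarser rule: 8.4 kcal/mol, against 9.9 kcal/mol from the calculation, a gap of 1.5 kcal/mol, outside that rule's margin of 1.4 kcal/mol. By the class's median, 12.2 kcal/mol less 2.5 kcal/mol, the estimate for this step is 9.7 kcal/mol: a gap of 0.2 kcal/mol to the computed 9.9 kcal/mol, inside the class's margin of 0.5 kcal/mol; on this step the class's rule is the closer of the two.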